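`O=[C:3]([N:5]=[N+:1]=[N-:8])[C:2]1(c2cc(F)cc(F)c2)CC1>>[N:8]#[N:1].O=[C:3]=[N:5][C:2]1(c2cc(F)cc(F)c2)CC1`

`COC[C:2]1([C:3](=O)[N:5]=[N+:1]=[N-:8])CC1>>COC[C:2]1([N:5]=[C:3]=O)CC1.[N:1]#[N:8]`

The pair shown is made of two reactions of a single class: each time, from left to right as drawn, a Curtius rearrangement.

Common to the 3,5-difluorophenyl member and the methoxymethyl member: a cyclopropane ring, and an acyl azide on the left-hand side. Note to self, the atom labels mean the same thing in both. On the left stands one molecule: C2 is the ring carbon that carries the carbonyl carbon C3, C3 carries the azide chain through N5, and the chain runs N5, N1, N8. On the right stand two molecules: an isocyanate, where N5 sits on C2 and C3 is bonded to N5 and to the oxygen, and dinitrogen, made of N1 and N8. Bond changes, told once for both members: C2-N5 is the new bond on the right, and C2-C3 and N5-N1 are gone. C3-N5 rises to a double bond and N1-N8 rises to a triple bond. The one changed group is the substituent on C2, so it sits directly on an atom whose bonds change, on both sides: beside C3 on the left, beside N5 on the right. In the 3,5-difluorophenyl member C2 holds an aryl ring carbon, with the two fluorines at the meta positions of that ring. In the methoxymethyl member C2 holds a methylene carbon, then comes the ether oxygen, then the methyl group.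

Neither kind of energy has structures of its own: structures and harmonic frequencies are those of B3LYP-D3(BJ)/def2-SVP; what is compared throughout is the reaction energy at B3LYP-D3(BJ)/def2-SVP in the gas phase; lower means further towards the negative; at 1.0 kcal/mol or less apart, two reaction energies are too close to call; for both members the reaction energy is taken between the separate, relaxed molecules of the two sides, right-hand side less left-hand side; free energy is meant at 298.15 K, with each molecule as an ideal gas at 1 atm; both reactions split one molecule into two; the entropy gained with the new free motion enters only the free energy, with a minus sign.

The 3,5-difluorophenyl member has a reaction energy of -40.6 kcal/mol in electronic energy, the methoxymethyl member one of -41.7 kcal/mol; the methoxymethyl member's reaction energy is the lower of the two, by 1.1 kcal/mol.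

In free energy the 3,5-difluorophenyl member shows a reaction energy of -54.7 kcal/mol, the methoxymethyl member one of -54.0 kcal/mol; neither is named as the lower, since 0.7 kcal/mol is too close to call.

The methoxymethyl member's reaction energy less the 3,5-difluorophenyl member's equals the energy of an exchange on paper, in which the methoxymethyl member's reaction runs forwards and the 3,5-difluorophenyl member's backwards.

As the kind of energy changes, the 3,5-difluorophenyl member's reaction energy shifts by -14.1 kcal/mol, the methoxymethyl member's by -12.3 kcal/mol; that takes the difference from -1.1 kcal/mol to +0.7 kcal/mol: a change of 1.8 kcal/mol.

For this class the count runs over 297 pairs, which draw on 203 reactions: 0.4 kcal/mol is the median size of a difference's change, 12.7 kcal/mol that of a reaction energy's shift; in eight pairs out of ten the change is 0.8 kcal/mol or less; a lower member can be named in electronic energy in 148 pairs: in free energy the same member is lower in 126, the other in none, and the call is too close in 22; the pairs counted for the class include this pair.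

For a pair of the class that was not counted, the difference in free energy can be put equal to the one in electronic energy, a rule that is off by 0.8 kcal/mol or less eight times out of ten; the ranking is kept in 126 of 148 ranked pairs; a difference changes by 0.4 kcal/mol in the median, a reaction energy on its own shifts by 12.7 kcal/mol: at least twice as much; what is measured is the change of the kind of energy, not the error of the harmonic treatment.

Held against that rule, this pair's difference changes by 1.8 kcal/mol, outside the rule's 0.8 kcal/mol; the ranking that can be given in electronic energy, with the methoxymethyl member lower, is too close to call in free energy.

How often such an estimate holds was counted on some computed cases of the class; for further cases it may hold less often.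

The electronic reaction energies are better taken from ωB97M-V/def2-TZVP, which on the same geometries gives -49.8 kcal/mol for the 3,5-difluorophenyl member and -51.2 kcal/mol for the methoxymethyl member.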